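`C[B:4](C)[CH2:8]/[CH:6]=[CH:3]/Cl`

Let us start with the left-hand structure as drawn. B4 carries two methyl groups and the methylene carbon C8. C8 is joined to C6, C6 is double-bonded to C3, and C3 bears the chlorine. We write the step on the board: `C[B:4](C)[CH2:8]/[CH:6]=[CH:3]/Cl>>C[B:4](C)[C@H:3](Cl)[CH:6]=[CH2:8]`. On the right, B4 is bonded to C3, which bears the chlorine, and C6 is double-bonded to the end carbon C8. So B4-C3 forms and B4-C8 breaks, while C6-C3 drops to a single bond and C8-C6 rises to a double bond.

The step drawn here, read from left to right, is a 1,3-borotropic shift of an allylboron compound.

The forecaster pictured a cyclic passage with the empty boron orbital reaching both allyl ends at once. With no charges to create, the barrier should depend mainly on partial loss of the boron-carbon bond and on twisting the allyl unit. The forecaster reasoned that the two methyl groups leave the boron orbital open, and that this should make the shift facile. Chlorine on C3 should raise the barrier slightly by withdrawing density from that end. Its lone pair, the forecaster mistakenly supposed, should partly compensate by donating into the boron orbital, but the chlorine is bonded to carbon, not to boron. For the two ends of the step, the forecaster judged the reactant's alkene to be the more substituted and more stable pattern. The forecaster mistakenly supposed that the product would gain some stabilization from chlorine donating into the vacant boron orbital (in fact the saturated C3 keeps the two out of conjugation), but expected that gain to fall short of offsetting the lost alkene substitution. The forecaster concluded that the product should lie above the reactant.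

Now the calculation. Energies are given in electronic energy at ωB97M-V/def2-TZVP//B3LYP-D3(BJ)/def2-SVP in the gas phase, unless something else is named, and a barrier is counted from the reactant at its lowest located minimum. The calculation finds a barrier of 14.6 kcal/mol in electronic energy above the reactant at its lowest located minimum at ωB97M-V/def2-TZVP//B3LYP-D3(BJ)/def2-SVP in the gas phase. Concerning the climb, the blind forecast of 17.0 kcal/mol for the barrier in electronic energy above the reactant at its lowest located minimum at ωB97M-V/def2-TZVP//B3LYP-D3(BJ)/def2-SVP in the gas phase came out 2.4 kcal/mol too high.

We go through the kinds of energy one at a time. With zero-point energy on the board, we have a barrier of 15.8 kcal/mol in electronic energy with zero-point energy above the reactant at its lowest located minimum at ωB97M-V/def2-TZVP//B3LYP-D3(BJ)/def2-SVP in the gas phase. Enthalpy brings a barrier of 14.8 kcal/mol in enthalpy above the reactant at its lowest located minimum at ωB97M-V/def2-TZVP//B3LYP-D3(BJ)/def2-SVP in the gas phase. Free energy brings a barrier of 18.1 kcal/mol in free energy (harmonic, 1 atm) above the reactant at its lowest located minimum at ωB97M-V/def2-TZVP//B3LYP-D3(BJ)/def2-SVP in the gas phase. The treatment of low modes after Grimme gives each vibration an entropy between that of a harmonic oscillator and that of a free rotor, closer to the rotor the softer the vibration, and it leaves zero-point energy and enthalpy harmonic. That treatment yields a barrier of 17.2 kcal/mol in free energy (low modes after Grimme, 1 atm) above the reactant at its lowest located minimum at ωB97M-V/def2-TZVP//B3LYP-D3(BJ)/def2-SVP in the gas phase. At the other standard state we write down a barrier of 18.1 kcal/mol in free energy (harmonic, 1 M) above the reactant at its lowest located minimum at ωB97M-V/def2-TZVP//B3LYP-D3(BJ)/def2-SVP in the gas phase. The low-mode treatment there yields a barrier of 17.2 kcal/mol in free energy (low modes after Grimme, 1 M) above the reactant at its lowest located minimum at ωB97M-V/def2-TZVP//B3LYP-D3(BJ)/def2-SVP in the gas phase.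

Next we keep the geometries and vary the level. On the geometries optimised at B3LYP-D3(BJ)/def2-SVP, the saddle point's and those of the minima on both sides, the barrier in electronic energy above the reactant at its lowest located minimum in the gas phase comes to 16.6 kcal/mol at B3LYP-D3(BJ)/def2-SVP, 18.6 kcal/mol at B3LYP-D3(BJ)/def2-TZVP, 12.9 kcal/mol at M06-2X/6-311+G(d,p) and 14.6 kcal/mol at ωB97M-V/def2-TZVP. Two comparisons go beside that row. Set against B3LYP-D3(BJ)/def2-SVP, B3LYP-D3(BJ)/def2-TZVP//B3LYP-D3(BJ)/def2-SVP raises the barrier, counted from the reactant at its lowest located minimum, by 2.0 kcal/mol, both in electronic energy in the gas phase. Set against B3LYP-D3(BJ)/def2-SVP, M06-2X/6-311+G(d,p)//B3LYP-D3(BJ)/def2-SVP lowers the barrier, counted from the reactant at its lowest located minimum, by 3.7 kcal/mol, both in electronic energy in the gas phase.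

We end on where the step leads. We read a reaction energy in electronic energy between the minima at the two ends of the path at B3LYP-D3(BJ)/def2-SVP in the gas phase that comes to -1.4 kcal/mol. The board also carries a reaction energy in electronic energy between the minima at the two ends of the path at ωB97M-V/def2-TZVP//B3LYP-D3(BJ)/def2-SVP in the gas phase that comes to -0.7 kcal/mol. The separated species give a reaction energy in electronic energy between the separate, relaxed molecules of the two sides at ωB97M-V/def2-TZVP//B3LYP-D3(BJ)/def2-SVP in the gas phase that comes to -0.1 kcal/mol. The blind forecast of 3.0 kcal/mol for the reaction energy in electronic energy between the separate, relaxed molecules of the two sides at ωB97M-V/def2-TZVP//B3LYP-D3(BJ)/def2-SVP in the gas phase came out 3.1 kcal/mol too high.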